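The reacting atoms differ in what they carry. In the azide `Fc1ccc([N:3]=[N+:5]=[N-:6])cc1` a fluorophenyl ring sits on N3, N3 is joined to the central N5, and N6 at the terminus carries no substituent; the drawing gives N5 a formal positive charge and N6 a formal negative one. In the enol ether `CCO[C:8](C)=[CH2:2]` the double bond C2-C8 joins two unlike carbons: C8 bears an ethoxy group and a methyl group, while C2 is a methylene end with two hydrogens.

The nitrogen ends N3 and N6 can each meet either carbon. Two isomeric rings stand on the product side. In both products the ring holds five atoms: C2, C8, N3, N5 and N6. In both, two new bonds form, C2-C8 drops to a single bond and N3-N5 drops to a single bond. The path named substituted carbon at terminal nitrogen runs `Fc1ccc([N:3]=[N+:5]=[N-:6])cc1.CCO[C:8](C)=[CH2:2]>>CCO[C@:8]1(C)[N:6]=[N:5][N:3](c2ccc(F)cc2)[CH2:2]1`. Here N3-C2 forms and N6-C8 forms, placing the methylene carbon on the nitrogen with the fluorophenyl ring and the ethoxy carbon on the terminal nitrogen. The path named substituted carbon at substituted nitrogen runs `Fc1ccc([N:3]=[N+:5]=[N-:6])cc1.CCO[C:8](C)=[CH2:2]>>CCO[C@:8]1(C)[N:3](c2ccc(F)cc2)[N:5]=[N:6][CH2:2]1`. Here N3-C8 forms and N6-C2 forms, placing the ethoxy carbon directly on the nitrogen with the fluorophenyl ring and the methylene carbon on the terminal nitrogen.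

The forecaster reasoned that the ethoxy group would push density onto C2, and that C2 would be the nucleophilic end of the double bond. It expected C8 to be the electrophilic end. In the azide the terminal N6 should be the electrophilic end, while N3 should be the nucleophilic one. The forecaster argued that joining C2 to N6 and C8 to N3 would bring complementary ends together. It reasoned that the rival path would pair the two electrophilic ends against each other. The forecaster expected that the substituted carbon at substituted nitrogen path would have the lower barrier. It thought that the electronic bias would be strong, and it guessed a definite size for the gap between the two barriers.

Unless something else is named, barriers are counted from the separated molecules and given in electronic energy, in the gas phase, at ωB97M-V/def2-TZVP//B3LYP-D3(BJ)/def2-SVP. Concerning the ordering of the two paths, the blind forecast that the substituted carbon at substituted nitrogen path would have the lower barrier holds: the barrier in electronic energy above the separated molecules at ωB97M-V/def2-TZVP//B3LYP-D3(BJ)/def2-SVP in the gas phase on the substituted carbon at substituted nitrogen path, 20.7 kcal/mol, is lower than that on the substituted carbon at terminal nitrogen path, 24.8 kcal/mol. The blind forecast of 4.0 kcal/mol for the gap by which the substituted carbon at substituted nitrogen path would lie below the other, both barriers taken in electronic energy above the separated molecules at ωB97M-V/def2-TZVP//B3LYP-D3(BJ)/def2-SVP in the gas phase, came out 0.1 kcal/mol too small, which counts as a hit.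

With the two barriers named, the saddle points themselves come into view. Each has its reacting atoms in a ring of five. The bond orders are of Wiberg's kind, in the IAO basis, at B3LYP-D3(BJ)/def2-SVP. How far has each new bond come? Where the methylene carbon meets the substituted nitrogen, N3-C2 has covered 36% of the way to its product bond order at the transition state of the substituted carbon at terminal nitrogen path. On the ethoxy side of that ring, N6-C8 has covered 36% of the way to its product bond order. On the ethoxy side of the other ring, N3-C8 has covered 23% of the way to its product bond order at the transition state of the substituted carbon at substituted nitrogen path. On the methylene side of that ring, N6-C2 has covered 44% of the way to its product bond order.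

Between the two, the substituted carbon at substituted nitrogen path is favoured over the substituted carbon at terminal nitrogen path, of the paths computed: the barrier in electronic energy above the separated molecules at ωB97M-V/def2-TZVP//B3LYP-D3(BJ)/def2-SVP in the gas phase of the substituted carbon at terminal nitrogen path lies 4.1 kcal/mol above that of the substituted carbon at substituted nitrogen path.

The two saddle points can now be set side by side, one question at a time. Within the second ring, at the transition state of the substituted carbon at substituted nitrogen path, N3-C8 is less advanced than N6-C2. On the balance between the two forming bonds, the synchronicity at the transition state of the substituted carbon at terminal nitrogen path, 1.00, is larger than that at the transition state of the substituted carbon at substituted nitrogen path, 0.68. A further comparison concerns the position along the path: the mean share of their change in bond order that the two forming bonds have made at the transition state of the substituted carbon at substituted nitrogen path, 34%, and that at the transition state of the substituted carbon at terminal nitrogen path, 36%, are about the same, and the transition state is early in both paths. The two products have their own energies: the reaction energy in electronic energy between the separate, relaxed molecules of the two sides at ωB97M-V/def2-TZVP//B3LYP-D3(BJ)/def2-SVP in the gas phase on the substituted carbon at terminal nitrogen path, -28.5 kcal/mol, is higher than that on the substituted carbon at substituted nitrogen path, -30.6 kcal/mol. A further pair of barriers stands beside these: the barrier in electronic energy above the separated molecules at B3LYP-D3(BJ)/def2-SVP in the gas phase on the substituted carbon at terminal nitrogen path, 18.6 kcal/mol, is higher than that on the substituted carbon at substituted nitrogen path, 12.8 kcal/mol.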